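Which groups sit at the reacting atoms? Read them off the two sides of the reaction as drawn: `[CH2:2]=[O+:5][O-:6].N#Cc1cccc(C[OH:4])c1>>N#Cc1cccc(C[O:4][CH2:2][O:5][OH:6])c1`. As drawn, from left to right, this step is an addition of the O-H bond of a single water or alcohol molecule across a carbonyl oxide, computed in the gas phase. What do you have on the left? The first molecule, `[CH2:2]=[O+:5][O-:6]`, is the carbonyl oxide, a chain of three heavy atoms: C2, O5 and O6. C2 is a methylene end, double-bonded to O5. O5 carries a formal positive charge, and the terminal oxygen O6 carries a formal negative one. The second molecule, `N#Cc1cccc(C[OH:4])c1`, is a benzyl alcohol with a cyano group on the ring, meta to the side chain. Its hydroxyl group is the reacting part: O4 is the oxygen and H4 the hydrogen. And on the right? You have a single molecule, `N#Cc1cccc(C[O:4][CH2:2][O:5][OH:6])c1`, and both formal charges are gone. It is an ether at O4, and its methylene carbon C2 bears a hydroperoxide group made up of O5, O6 and H4. Which bonds are new on this side? You find two. C2-O4 forms, joining the alcohol oxygen to the methylene carbon. O6-H4 forms, placing the hydroxyl hydrogen on the terminal oxygen. Which bonds are gone? O4-H4 breaks, and the double bond C2-O5 drops to a single bond. Everything here is at B3LYP-D3(BJ)/def2-SVP in the gas phase, the geometries and harmonic frequencies too; in this class two molecules become one; both reaction energies are taken between the separate, relaxed molecules of the two sides, the reactant side's energy being taken off the product side's. For this step the calculation gives a reaction energy of -55.0 kcal/mol in electronic energy and of -51.4 kcal/mol with zero-point energy: its correction is +3.6 kcal/mol. The correction is a change in zero-point energy, the energy that every vibration keeps even at absolute zero: two molecules end as one, so free motion has turned into further vibrations, and the product side holds more zero-point energy. Over all 22,029 computed steps in which two molecules become one, whatever their class, none larger than 28 non-hydrogen atoms, the correction has a median of +4.5 kcal/mol, and four in five lie between +3.4 kcal/mol and +5.6 kcal/mol; where no class is known, add 4.5 kcal/mol to the electronic reaction energy and keep a margin of 1.1 kcal/mol. That margin comes from the classes counted, most of them cycloadditions, and holds less often outside them. In this class by itself 95 steps are counted: a median correction of +3.7 kcal/mol, with four in five from +2.9 kcal/mol to +4.9 kcal/mol; this step lies inside that range. For a further step of the class: add 3.7 kcal/mol to its electronic reaction energy to obtain the one with zero-point energy; margin 1.2 kcal/mol (how far that range reaches from its median); the margins told here describe the correction's spread, not the reaction energy's accuracy. Here the rule by the count of molecules yields -50.5 kcal/mol and the calculation -51.4 kcal/mol: a gap of 0.9 kcal/mol, inside that rule's margin of 1.1 kcal/mol. The class's rule, worked likewise: -55.0 kcal/mol plus 3.7 kcal/mol gives -51.3 kcal/mol, 0.1 kcal/mol from the computed -51.4 kcal/mol, inside the class's margin of 1.2 kcal/mol; on this step the class's rule is the closer of the two.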